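The bonds to be made and broken between the labelled atoms are read from the reaction as drawn, `COC(OC)[C:6](/[CH:5]=[CH:9]\[CH:3]=[CH2:7])=[C:8]=O>>COC(OC)[C:6]1=[CH:5][CH:9]=[CH:3][CH2:7][C:8]1=O`. The step drawn here, read from left to right, is a six-electron ring closure of a dienylketene to a cyclohexa-2,4-dienone. On the left stands an open chain of carbon atoms. C7 is its methylene end, doubly bonded to C3; C3 is singly bonded to C9; C9 is doubly bonded to C5, and that double bond is drawn cis, with C6 and C3 on the same side of it; C5 is singly bonded to C6; and C6 is doubly bonded to C8, the ketene carbon, which also carries the oxygen by a double bond. On the right stands a six-membered carbon ring with a ketone in it.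

One bond forms: C8-C7, the new carbon-carbon bond that closes the ring between the ketene carbon and the methylene end. Nothing breaks outright: every pair of atoms bonded on the left stays bonded on the right. What changes beyond the new bond is the order of five bonds. C8-C6 drops to a single bond, C5-C9 drops to a single bond, and C3-C7 drops to a single bond. C6-C5 rises to a double bond, and C9-C3 rises to a double bond. Walking round the ring of the product, C6 is doubly bonded to C5, C5 singly to C9, C9 doubly to C3, C3 singly to C7, C7 singly to C8, and C8 singly to C6.

The one carbon substituent at the reacting atoms is a dimethoxymethyl group, a carbon bearing two methoxy groups and one hydrogen. It sits on C6, the carbon bonded to C8, and it stays on C6 on both sides of the arrow. In the product it therefore stands on a ring carbon next to the ketone carbon C8. C5, C9 and C3 each carry one hydrogen and C7 carries two, on both sides of the arrow. The oxygen stays on C8 throughout, as the double-bonded oxygen of the ketene on the left and of the ketone on the right.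

A bond's progress is the share made of its change in Wiberg bond order from end to end of the path; the energies, electronic, in the gas phase, at B3LYP-D3(BJ)/def2-SVP, count from the minimum at the reactant end of the path. This step's barrier is 9.2 kcal/mol and its reaction energy -27.0 kcal/mol. At the saddle point C8-C7 measures 2.18 Å (bond order 0.31). The 94 steps of its class, computed alike, have a median of 28% for how far the forming bond has come at the saddle point, and eight of ten lie between 25% and 29%; here it is 31%: this step lies over the upper end of that span. Halved at the median of their reaction energies, -28.2 kcal/mol, these steps show a median of 27% at the saddle points of the more downhill half and of 28% in the other half: in this class the two halves do not part clearly; this step is of the less downhill half. Three classes, computed alike and ordered by their median reaction energies, each with that median and, behind it, the median of how far the bonds have come at its saddle points: 410 steps of the kind a 1,3-dipolar cycloaddition of a nitrile sulfide to an alkene: -33.6 kcal/mol, 27%; this step's own class, 94 steps: -28.2 kcal/mol, 28%; 67 steps of the kind a [1,7]-sigmatropic hydrogen shift: -3.7 kcal/mol, 49%. At the more reliable ωB97M-V/def2-TZVP the median reaction energy for the 1,3-dipolar cycloaddition of a nitrile sulfide to an alkene would be about -44 kcal/mol in place of -33.6 kcal/mol.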